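`C/[N+:4]([O-:2])=[CH:9]/c1ccc(F)cc1.FC(F)C[C:8]#[CH:7]`

Two bonds have to be made, C9-C7 and O2-C8, and no bond has to be broken completely. The reaction as drawn is `C/[N+:4]([O-:2])=[CH:9]/c1ccc(F)cc1.FC(F)C[C:8]#[CH:7]>>C[N:4]1[O:2][C:8](CC(F)F)=[CH:7][C@@H:9]1c1ccc(F)cc1`. As drawn, from left to right, this step is a 1,3-dipolar cycloaddition of a nitrone to an alkyne. In the nitrone, N4 carries a methyl group and the formal positive charge, O2 carries the formal negative charge, and C9 carries a hydrogen and a fluorinated phenyl ring. C9-N4 is drawn as a double bond. In the alkyne, C7 is the terminal carbon with its hydrogen, C8 carries a methylene group that leads to a difluoromethyl end, and C7-C8 is drawn as a triple bond. The two new bonds link the ends of the three-atom unit O2, N4, C9 to the two alkyne carbons, so a ring of five atoms closes, running N4, O2, C8, C7, C9. C9-N4 drops to a single bond in the drawn product, and C7-C8 is a double bond in that ring. N4-O2 is drawn as a single bond on both sides. The formal charges are gone on the product side, where N4 is a neutral ring nitrogen bearing the methyl group and C9 is a stereocentre bearing the aryl ring.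

For the path itself, what follows is electronic energy at B3LYP-D3(BJ)/def2-SVP in the gas phase, with each barrier counted from the complex of the two partners, wherever nothing else is named. Bond orders are Wiberg bond orders in the IAO basis. The atoms to look at are C9 and C7 on one side, O2 and C8 on the other. 2% into the stretch of the path in which the bonds change, the electronic energy at B3LYP-D3(BJ)/def2-SVP in the gas phase stands at 8.2 kcal/mol above the complex of the two partners; C9-C7 is 2.61 Å long (bond order 0.06), O2-C8 is 2.50 Å long (0.06). Where does the transition state lie? The transition state lies at 39% of the stretch of the path in which the bonds change. How far have the bond changes come at that point? Judged by how far the bond changes have come at the transition state, 33% on average (under 40% early, over 60% late), the transition state is early; the per cent of the stretch says where it lies on the way, which is another measure. How high is the barrier? The climb comes out as a 17.9 kcal/mol barrier above the complex of the two partners, in electronic energy at B3LYP-D3(BJ)/def2-SVP in the gas phase. Its counterpart is a 20.0 kcal/mol barrier above the complex of the two partners, in electronic energy at ωB97M-V/def2-TZVP//B3LYP-D3(BJ)/def2-SVP in the gas phase. The path has a single stage. The contacts to read once more are C9-C7 and O2-C8, now close to the close of the stretch. 99% into the stretch of the path in which the bonds change, the electronic energy at B3LYP-D3(BJ)/def2-SVP in the gas phase stands at 28.2 kcal/mol below the complex of the two partners; C9-C7 is 1.56 Å long (bond order 0.96), O2-C8 is 1.44 Å long (0.97). From the point at 99% of that stretch the energy has 8.4 kcal/mol yet to fall to the minimum at the product end of the path. The calculation gives a reaction energy of -36.6 kcal/mol between the minima at the two ends of the path, in electronic energy at B3LYP-D3(BJ)/def2-SVP in the gas phase.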